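The acetyl group of `CC(=O)[C:4]#[N+:8][O-:3]` sits directly on C4, and C4 is joined by a triple bond to N8, which carries O3. As drawn, N8 bears a formal positive charge and O3 a formal negative one, so this nitrile oxide offers a chain of three atoms with carbon at one end and oxygen at the other. In `C[C:6]#[C:7]Br` a triple bond joins C6 to C7; C6 carries a methyl group and C7 a bromine atom. The reaction as drawn is `CC(=O)[C:4]#[N+:8][O-:3].C[C:6]#[C:7]Br>>CC(=O)[c:4]1[n:8][o:3][c:7](Br)[c:6]1C`. Reading across the arrow, C4-C6 forms and O3-C7 forms, so the two ends of the chain attach to the two ends of the alkyne. Hence the carbon with the acetyl group comes to stand next to the carbon with the methyl group, and the carbon with the bromine atom comes to stand next to oxygen. Nothing leaves: each atom of the two molecules is still there in `CC(=O)[c:4]1[n:8][o:3][c:7](Br)[c:6]1C`, and the acetyl group, the methyl group and the bromine atom stay on C4, C6 and C7. The ring of the product has five atoms, running C4, N8, O3, C7, C6 and back to C4. C4-N8 and C6-C7, each a triple bond in the reactants, are bonds of this ring in the product, and N8 stays bonded to O3. Both new bonds arise in this one step, and at the saddle point the reacting atoms form a ring of five atoms. How high is the barrier to that structure?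

Energies are electronic, at B3LYP-D3(BJ)/def2-SVP; the barrier is counted from the complex of the two partners; each number in a solvent rests on single points at the gas-phase geometries and is set against the gas phase; 0.5 kcal/mol or less counts as about the same. This cycloaddition has a barrier of 18.4 kcal/mol in the gas phase in the calculation. In the conductor-like model acetonitrile raises the barrier by 0.4 kcal/mol and toluene raises it by 0.2 kcal/mol: both count as about the same as in the gas phase. In SMD acetonitrile raises the barrier by 0.1 kcal/mol and toluene raises it by 0.2 kcal/mol: both count as about the same as in the gas phase. The conductor-like model and SMD lie within 0.5 kcal/mol of each other in the barrier, for each solvent. The charges are IAO charges. The labelled atoms are C4, N8 and O3 of the nitrile oxide and C6 and C7 of the alkyne as drawn; at them the new bonds C4-C6 and O3-C7 form, and the bonds N8-O3, C4-N8 and C6-C7 change in order. Signs aside, the labelled atoms bear 0.20 e less charge at the transition state than at the reactant end of the path. In every 100 steps computed alike whose labelled atoms bear over 0.10 e less charge, signs aside, at the transition state, acetonitrile in the conductor-like model lowers the barrier in 31, raises it in 33 and leaves it about the same in 36: this step belongs to the 36 with about the same barrier; in SMD acetonitrile leaves this step's barrier about the same.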